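`CS[C:6](=[S:9])[O:1][C:5](C)(C(F)(F)F)[CH3:8]>>CS[C:6]([SH:9])=[O:1].C[C:5](C(F)(F)F)=[CH2:8]`

`CS[C:6](=[S:9])[O:1][C:5](C)(C(C)=O)[CH3:8]>>CS[C:6]([SH:9])=[O:1].CC(=O)[C:5](C)=[CH2:8]`

Each of the two reactions drawn here, read from left to right, is a Chugaev elimination.

In the trifluoromethyl member and the acetyl member alike, the reactant is a methyl xanthate in which O1 links the thiocarbonyl carbon C6 to the tertiary carbon C5. C6 also carries a methylthio group and a double bond to S9, and C5 carries a methyl group, the methyl carbon C8 and the varied group. In each member H8-S9 forms, while H8-C8 and C5-O1 break. C8-C5 rises to a double bond, O1-C6 rises to a double bond, and C6-S9 drops to a single bond. The reacting atoms H8, S9, C6, O1, C5 and C8 form a ring of six atoms at the transition state. The one group that is changed stands directly on C5, the atom at which the carbon-oxygen bond breaks, and outside the ring: a trifluoromethyl group in the trifluoromethyl member, an acetyl group in the acetyl member. Both members give the same sulfur-containing product, in which C6 holds the methylthio group, a double bond to O1 and a thiol group at S9. The other product is an alkene with a methylene end at C8, and its C5 keeps the methyl group and the changed group.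

Two barriers that lie 1.0 kcal/mol or less apart count as too close to call; no structure is optimised anew in the solvent model: the geometries are the gas-phase ones; the two barriers have the same kind of zero: the reactant at its lowest located minimum; every barrier below is an electronic energy at B3LYP-D3(BJ)/def2-SVP.

In the gas phase one finds a barrier of 33.1 kcal/mol for the trifluoromethyl member and of 29.7 kcal/mol for the acetyl member; the gap is 3.4 kcal/mol, and the lower barrier is the acetyl member's.

The trifluoromethyl member comes to a barrier of 31.1 kcal/mol in a conductor-like polarizable continuum model of acetonitrile, the acetyl member to one of 28.2 kcal/mol: the acetyl member has the lower barrier, by 2.9 kcal/mol.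

From the gas phase to the conductor-like model of acetonitrile the trifluoromethyl member's barrier moves by -2.0 kcal/mol and the acetyl member's by -1.5 kcal/mol; the gap between the two, counted as the acetyl member's barrier less the trifluoromethyl member's, changes from -3.4 kcal/mol to -2.9 kcal/mol, by 0.5 kcal/mol.

Over 119 counted pairs, made of 134 reactions of this class, a gap moves by 0.6 kcal/mol in the median where a barrier moves by 1.5 kcal/mol (sizes alone), and by 1.4 kcal/mol or less in eight pairs of ten; 86 of the pairs have a gap that is called in the gas phase: in the conductor-like model of acetonitrile the order is kept in 74 of these, turned round in none and too close to call in 12; the class's count takes in this pair too.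

Should a further pair of this class come up, take the gap in the gas phase as the estimate of the gap in the conductor-like model of acetonitrile, usually to within 1.4 kcal/mol; the barriers themselves move at least twice as far: 1.5 kcal/mol in the median against 0.6 kcal/mol; how true the continuum model is lies outside these numbers.

Worked on this pair: a move of 0.5 kcal/mol, within the allowance of 1.4 kcal/mol; the acetyl member has the lower barrier in the gas phase and in the conductor-like model of acetonitrile alike: the order holds.

How often such an estimate holds was counted on some computed cases of the class; for further cases it may hold less often.

Outside that comparison, on the same geometries, the more reliable ωB97M-V/def2-TZVP gives gas-phase barriers of 39.9 kcal/mol for the trifluoromethyl member and 37.7 kcal/mol for the acetyl member.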